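`c12ccc(C(=O)N)ccc-1c(cc2[CH:2]=[O:5])-c1ccccc1.N1(C)C(=C(C)N(C)[C:8]1)C.CO`

The bonds to look at are C2-C8 and C2-O5, in this reaction: `c12ccc(C(=O)N)ccc-1c(cc2[CH:2]=[O:5])-c1ccccc1.N1(C)C(=C(C)N(C)[C:8]1)C.CO>>c1([n+]([c:8](n(C)c1C)[C@H:2](c1cc(c2ccc(C(N)=O)ccc-21)-c1ccccc1)[O-:5])C)C.CO`. C2-C8 forms, and C2-O5 becomes single. As drawn, the step is an addition of an N-heterocyclic carbene to an aldehyde, with methanol beside the oxygen.

Now the neighbours. C2 is the aldehyde carbon, bonded to one hydrogen and double-bonded to O5. The substrate has a five-membered ring fused to a seven-membered ring. The aldehyde group and the phenyl group share the five-membered ring, and the primary amide stands on the seven-membered ring. In the tetramethylimidazolylidene, C8 is the carbene carbon, flanked by two ring nitrogens. Each nitrogen bears a methyl group, and the other two ring carbons carry methyl groups as well. In the product, O5 has a formal negative charge and a ring nitrogen a formal positive one. The methanol is drawn unchanged on both sides.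

Open questions: how close are C2 and C8 in the transition state, how much carbon-oxygen double bond remains there, what is the barrier, and where does the step finish?

The Wiberg bond orders were taken from GFN2-xTB. The saddle point shows C2-C8 at 2.06 Å in the transition state and C2-C8 with a bond order of 0.39. For the carbonyl, the same structure has C2-O5 with a bond order of 1.55. For comparison, the new bond comes out with C2-C8 of length 1.53 Å at the product end of the path.

Now the energies. The zero is the minimum at the start of the path, in gas-phase free energy (low modes treated after Grimme, 1 atm and 298 K); at the start of the path the molecules form a single complex. Behind both energies and geometries stands the neural network potential OrbMol v2. The potential approximates ωB97M-V with def2-TZVPD. Electronic energies were corrected by a small network trained on similar steps at the potential's target DFT level. The calculation yields a barrier that comes to 14.4 kcal/mol. For the step as a whole there is an energy of reaction of 0.5 kcal/mol between the path's two minima, the products lying together as one complex. The barrier is counted from one arrangement and conformer of the partners, and a lower one is not ruled out. Not drawn is a hydrogen bond at all three points, from a hydroxyl hydrogen of the methanol to O5. The thermal terms come from the uncorrected potential.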